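`C[C:4]([O:3][CH2:1][C:5](C1CCCC1)=[CH2:6])=[S:9]`

You have one bond to make, S9-C6, and one bond to break, O3-C1, in this reaction: `C[C:4]([O:3][CH2:1][C:5](C1CCCC1)=[CH2:6])=[S:9]>>C[C:4](=[O:3])[S:9][CH2:6][C:5](C1CCCC1)=[CH2:1]`. The step drawn here, read from left to right, is a concerted [3,3] rearrangement of an O-allylic thiono compound to the S-allylic thiolo compound. What does the reactant, `[CH2:6]=[C:5]([CH2:1][O:3][C:4](C)=[S:9])C1CCCC1`, hold at its reacting atoms? Start at C4: it carries a methyl group, a double bond to S9 and a single bond to O3. O3 in turn is joined by a single bond to the methylene carbon C1, and C1 is joined to C5. C5 carries a cyclopentyl group and a double bond to the methylene end C6. Where does S9 find its new partner? It finds it at C6, the terminal carbon of that double bond. Which other bonds change as drawn? C4-O3 rises to a double bond and S9-C4 drops to a single bond. On the other side of the chain, C1-C5 rises to a double bond and C5-C6 drops to a single bond. How many atoms take part? At the saddle point the six atoms O3, C1, C5, C6, S9 and C4 form a ring, and that ring is a chair. What do you get from it? You get `[CH2:1]=[C:5]([CH2:6][S:9][C:4](C)=[O:3])C1CCCC1`, in which S9 links C4 to the methylene carbon C6, O3 is the carbonyl oxygen on C4, and C1 is the new methylene end on C5. The two barriers are taken from the reactant at its lowest located minimum; one level serves throughout, B3LYP-D3(BJ)/def2-SVP, for geometries and harmonic frequencies too; free energies are for an ideal gas at 1 atm, 298.15 K; in this class one molecule passes through the saddle point. To the electronic barrier are added the changes in zero-point energy and thermal enthalpy and the entropy term, which is minus the temperature times the change in entropy. This step's barrier: 29.1 kcal/mol in electronic energy, 28.4 kcal/mol in free energy; the correction is -0.7 kcal/mol. Among 236 steps of this class the correction runs from -1.6 kcal/mol to -0.1 kcal/mol in four cases of five, with -0.9 kcal/mol as its median; the step told here lies inside that range. Taking 0.9 kcal/mol off the electronic barrier of each of these steps gave the one in free energy to within 0.8 kcal/mol in at least four cases in five: the margin to keep. Tried on this step: 29.1 kcal/mol with 0.9 kcal/mol taken off comes to 28.2 kcal/mol; the calculation gives 28.4 kcal/mol: 0.2 kcal/mol off, inside the margin.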